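Take the bonds that change in `O=[C:9]1[CH2:8][CH:3]=[C:7](Cl)[C@H:5](c2ccccc2)[O:6]1>>O=[C:9]=[O:6].Cl/[C:7]([CH:3]=[CH2:8])=[CH:5]\c1ccccc1`. C8-C9 breaks and C5-O6 breaks, while C8-C3, C7-C5 and O6-C9 each rise to a double bond and C3-C7 drops to a single bond. Look at what you start from: `O=[C:9]1[CH2:8][CH:3]=[C:7](Cl)[C@H:5](c2ccccc2)[O:6]1` is a six-membered ring. Chlorine stands on C7, and the phenyl group stands on C5. As drawn, from left to right, this step is a retro-hetero-Diels-Alder loss of carbon dioxide from a 3,6-dihydro-2-pyranone to a diene.

So how high is the barrier to this change? And when you quote that barrier, which number do you mean? Let us settle the convention before we answer. The level is ωB97M-V/def2-TZVP//B3LYP-D3(BJ)/def2-SVP in the gas phase and the energies are given in electronic energy, unless something else is named; a barrier is counted from the reactant at its lowest located minimum. For this saddle point, the calculation arrives at a barrier in electronic energy above the reactant at its lowest located minimum at ωB97M-V/def2-TZVP//B3LYP-D3(BJ)/def2-SVP in the gas phase that comes to 42.6 kcal/mol.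

Now walk through the kinds of energy, one at a time. What do you get once the nuclei vibrate? You get a barrier in electronic energy with zero-point energy above the reactant at its lowest located minimum at ωB97M-V/def2-TZVP//B3LYP-D3(BJ)/def2-SVP in the gas phase that comes to 40.1 kcal/mol. The next rung is a barrier in enthalpy above the reactant at its lowest located minimum at ωB97M-V/def2-TZVP//B3LYP-D3(BJ)/def2-SVP in the gas phase that comes to 40.4 kcal/mol. Then comes a barrier in free energy (harmonic, 1 atm) above the reactant at its lowest located minimum at ωB97M-V/def2-TZVP//B3LYP-D3(BJ)/def2-SVP in the gas phase that comes to 40.2 kcal/mol. And the shift itself? Going from electronic energy to free energy (harmonic, 1 atm) at B3LYP-D3(BJ)/def2-SVP in the gas phase lowers the barrier, counted from the reactant at its lowest located minimum, by 2.4 kcal/mol. Treat the low modes the other way and you have a barrier in free energy (low modes after Grimme, 1 atm) above the reactant at its lowest located minimum at ωB97M-V/def2-TZVP//B3LYP-D3(BJ)/def2-SVP in the gas phase that comes to 40.0 kcal/mol.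

What is a standard state? It names the pressure or the concentration at which every species is taken when its free energy is counted, and for a dissolved species that is a fixed concentration. With that convention, the harmonic treatment gives a barrier in free energy (harmonic, 1 M) above the reactant at its lowest located minimum at ωB97M-V/def2-TZVP//B3LYP-D3(BJ)/def2-SVP in the gas phase that comes to 40.2 kcal/mol. The treatment of the low modes gives a barrier in free energy (low modes after Grimme, 1 M) above the reactant at its lowest located minimum at ωB97M-V/def2-TZVP//B3LYP-D3(BJ)/def2-SVP in the gas phase that comes to 40.0 kcal/mol.

From where do you count? One molecule goes in, so the count starts at that molecule. The path itself begins at a minimum of its own, and from there you reach a barrier in electronic energy above the minimum at the reactant end of the path at ωB97M-V/def2-TZVP//B3LYP-D3(BJ)/def2-SVP in the gas phase that comes to 42.1 kcal/mol.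

Where does the step lead? It leads to `O=C=O` and the diene `C=C/C(Cl)=C/c1ccccc1`. The step has a reaction energy of -4.0 kcal/mol in electronic energy between the minima at the two ends of the path at B3LYP-D3(BJ)/def2-SVP in the gas phase. The step has a reaction energy of -1.1 kcal/mol in electronic energy between the minima at the two ends of the path at ωB97M-V/def2-TZVP//B3LYP-D3(BJ)/def2-SVP in the gas phase.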